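I begin with what the forecaster could see: the structures, the bonds that change, the level, the medium and the question. It could see no number of the calculation. I take the same starting place and look at the drawing.

Here is the reaction: `C[B:8](C)[CH2:2]/[CH:1]=[CH:6]/c1cccc(Cl)c1>>C[B:8](C)[C@H:6](c1cccc(Cl)c1)[CH:1]=[CH2:2]`.

I read the left side. B8 has three carbon neighbours, two methyl groups and C2. C2 is a methylene end joined to C1. C1-C6 is drawn double, and C6 carries a benzene ring with chlorine in the meta position. I read the right side. B8 sits on C6, C6 keeps its ring, and C2-C1 is drawn double. B8-C2 breaks. B8-C6 forms. C1-C6 drops to a single bond. C2-C1 rises to a double bond. I commit to that reading of the drawing.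

The step drawn here, read from left to right, is a 1,3-borotropic shift of an allylboron compound.

Now the forecast, in brief. The forecaster pictured boron bridging C2 and C6. It reasoned that the empty p orbital on boron would open the way for the migration. The forecaster reasoned that the product would lose the conjugation of the alkene with the ring. It concluded that the step should be uphill in electronic energy. From that it expected a late saddle point, closer to the product than to the reactant. It expected B8-C6 to be the shorter of the two boron-carbon distances. The forecaster judged that the two methyl groups and the aryl group would add to the barrier. It expected the lost conjugation to raise the barrier further.

I leave the forecast there and go to the calculation, one item at a time. I take the forming bond. The optimised structures have B8-C6 at 1.60 Å at the product end of the path and B8-C6 at 1.77 Å at the transition state. The forecast of 2.02 Å for B8-C6 was 0.25 Å too long.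

I take the breaking bond next. The computed path has B8-C2 at 1.59 Å at the reactant end of the path and B8-C2 at 1.96 Å at the transition state. The forecast of 2.15 Å for B8-C2 was 0.19 Å too long. Setting the two side by side, B8-C2 at the transition state, 1.96 Å, is longer than B8-C6, 1.77 Å.

Distances alone leave me short of a measure of progress, so I fix one now: by bond order is meant the Wiberg bond order in the IAO basis, by charge the IAO charge, at B3LYP-D3(BJ)/def2-SVP. The two bonds to boron carry a bond order of 0.62 for B8-C6 at the transition state and a bond order of 0.47 for B8-C2. The carbon chain carries a bond order of 1.39 for C2-C1 and a bond order of 1.16 for C1-C6. Now I ask how far each bond to boron has come. B8-C6 stands at 66% of its change in bond order. B8-C2 stands at 53% of its change in bond order. The two forming and breaking bonds have made 60% of their change in bond order on average, with a synchronicity of 0.89 at the transition state. The blind forecast that the transition state would be late does not hold: the saddle point is central. Along the path the bonds change in one stage.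

I follow the charges next, atom by atom, from one end of the path to the saddle point. On boron the calculation has 0.35 e on B8 at the reactant end of the path, then 0.21 e on B8 at the transition state. At the carbon that loses boron I find -0.38 e on C2 at the reactant end of the path, then -0.29 e on C2 at the transition state. At the carbon that receives boron I find -0.15 e on C6 at the reactant end of the path, then -0.19 e on C6 at the transition state.

That leaves the energies, and they need a convention: barriers are counted from the reactant at its lowest located minimum; unless something else is named they are given in electronic energy, in the gas phase, at ωB97M-V/def2-TZVP//B3LYP-D3(BJ)/def2-SVP. For the step as a whole, the calculation has a reaction energy in electronic energy between the separate, relaxed molecules of the two sides at ωB97M-V/def2-TZVP//B3LYP-D3(BJ)/def2-SVP in the gas phase that comes to 4.3 kcal/mol. I check the medium next. Going from the gas phase to the SMD (solvation model based on density) continuum model of acetonitrile at B3LYP-D3(BJ)/def2-SVP, in electronic energy, moves the barrier, counted from the reactant at its lowest located minimum, by 0.2 kcal/mol, which counts as about the same. Going from the gas phase to the SMD (solvation model based on density) continuum model of toluene at B3LYP-D3(BJ)/def2-SVP, in electronic energy, moves the barrier, counted from the reactant at its lowest located minimum, by 0.3 kcal/mol, which counts as about the same.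

Now the height of the climb, method by method. Keeping the structures of the saddle point and of the minima on both sides as B3LYP-D3(BJ)/def2-SVP gave them, the barrier in electronic energy above the reactant at its lowest located minimum in the gas phase is 16.2 kcal/mol at B3LYP-D3(BJ)/def2-SVP, 10.9 kcal/mol at M06-2X/6-31G(d), 12.1 kcal/mol at M06-2X/def2-TZVP, 13.3 kcal/mol at ωB97X-D/def2-SVP and 13.4 kcal/mol at ωB97M-V/def2-TZVP. The blind forecast of 17.0 kcal/mol for the barrier in electronic energy above the reactant at its lowest located minimum at ωB97M-V/def2-TZVP//B3LYP-D3(BJ)/def2-SVP in the gas phase was 3.6 kcal/mol too high.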